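Start with what sits on the ring in this drawing: `CO[C@H:3]1[C:1](=O)[CH:9]=[C:6]1c1cccc(F)c1>>CO/[CH:3]=[C:6](\c1cccc(F)c1)[CH:9]=[C:1]=O`. C3 bears a methoxy group and one hydrogen, and it is a stereocentre. Its neighbour C6 bears a meta-fluorophenyl group. C1 is the carbonyl carbon, and C9 bears one hydrogen and a double bond to C6. The step drawn here, read from left to right, is an electrocyclic ring opening of a cyclobutenone to a vinylketene.

Which bond breaks? You are looking at a four-membered ring of C1, C3, C6 and C9, and the single bond between the carbonyl carbon and the methoxy-bearing carbon, C1-C3, breaks. And the other ring bonds? C6-C3 rises to a double bond, C9-C6 drops to a single bond, and C1-C9 rises to a double bond. What do you have in the product? An open chain: C3 now bears a double bond to C6 and has lost its stereocentre, and C1 is the central carbon of a ketene, doubly bonded to both C9 and its oxygen.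

In this class one molecule passes through the saddle point; its barriers here are measured from the reactant at its lowest located minimum, at B3LYP-D3(BJ)/def2-SVP, gas phase, on that level's own geometries and harmonic frequencies. At absolute zero the vibrations still hold energy, the zero-point energy; its change up to the saddle point corrects the electronic barrier. This step's barrier goes from 21.8 kcal/mol in electronic energy to 20.1 kcal/mol with zero-point energy: by -1.7 kcal/mol. In the 649 steps counted for this class the median correction is -1.7 kcal/mol, four in five from -1.9 kcal/mol to -1.5 kcal/mol; this step's correction lies inside that range. The rule to carry over: electronic barrier less 1.7 kcal/mol gives the barrier with zero-point energy, within 0.2 kcal/mol for at least four in five counted steps. Applied here the rule yields 20.1 kcal/mol, the calculation 20.1 kcal/mol; that leaves 0.0 kcal/mol, which is inside the margin.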